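Let us put the step on the board: `FC(F)(F)C(F)(F)[C@@H]1C[C@@H:7]2[N:3]=[N:9][C@H:6]1[CH:2]=[N:4]2>>FC(F)(F)C(F)(F)[C@@H]1C[CH:7]=[N:4][CH:2]=[CH:6]1.[N:9]#[N:3]`. We start with what sits on and around the reacting atoms. C7 carries the ring nitrogen N4 and a methylene group. C6 carries C2 and stands next to the ring carbon that bears the pentafluoroethyl group. N3 and N9 are joined by a double bond and bridge C7 and C6. Two bonds break, C6-N9 and N3-C7. N9-N3 rises to a triple bond. C6-C2 and C7-N4 each rise to a double bond, and N4-C2 drops to a single bond.

The step drawn here, read from left to right, is a retro-Diels-Alder loss of dinitrogen from the bicyclic adduct of an azine and an alkene.

What would a forecaster make of this from the structures alone? The forecaster reasoned that the rigid bicyclic skeleton would make C6-N9 and N3-C7 go in a single concerted event, through one transition state with no intermediate. It expected the loss of dinitrogen to be strongly downhill, and a step like that should have an early transition state. The barrier should then stay below that of a comparable all-carbon step. The forecaster reasoned that the lone pair on N4 would feed into C7 as N3-C7 lengthened (probably a mistake, since this in-plane imine lone pair is poorly aligned with the breaking bond), and that the pentafluoroethyl group would disfavour electron deficiency at C6. N3-C7 should then lengthen first, with C6-N9 following behind in the same motion.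

Now we walk the path from the reactant end, and we fix two conventions for the walk. Unless something else is named, an energy here is an electronic energy at B3LYP-D3(BJ)/def2-SVP in the gas phase and a barrier is counted from the minimum at the reactant end of the path. Charges are IAO charges and bond orders are Wiberg bond orders in the IAO basis.

Where does the transition state lie? The transition state is reached at 28% of the stretch of the path in which the bonds change.

Our eye goes to C6-N9 and N3-C7 on the climb.

26% into the stretch of the path in which the bonds change, the electronic energy at B3LYP-D3(BJ)/def2-SVP in the gas phase stands at 7.9 kcal/mol above the minimum at the reactant end of the path; C6-N9 is 1.86 Å long (bond order 0.57), N3-C7 is 1.77 Å long (0.61).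

Now the height of the climb. The calculation puts it at a barrier of 11.6 kcal/mol at ωB97M-V/def2-TZVP//B3LYP-D3(BJ)/def2-SVP in the gas phase, in electronic energy, above the minimum at the reactant end of the path. Beside that stands a barrier of 7.9 kcal/mol at B3LYP-D3(BJ)/def2-SVP in the gas phase, in electronic energy, above the minimum at the reactant end of the path. The blind forecast of 22.0 kcal/mol for the barrier in electronic energy above the minimum at the reactant end of the path at B3LYP-D3(BJ)/def2-SVP in the gas phase came out 14.1 kcal/mol too high.

How far have the bonds come at the top? The blind forecast that the transition state would be early holds: judged by how far the bond changes have come at the transition state, 39% on average (under 40% early, over 60% late), the transition state is early; the per cent of the stretch says where it lies on the way, which is another measure.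

And do the two bonds change together or one after the other? C6-N9 and N3-C7 are about equally far along at the transition state. C6-N9 is half changed at 33% of the stretch of the path in which the bonds change, and N3-C7 is half changed at 36% of that stretch. The blind forecast that N3-C7 would change before C6-N9 along the path has the numbers leaning against it: they put C6-N9 slightly ahead, though not by enough on every measure for a firm call.

The forecast that the path would run in one stage holds: along the path the bonds change in one stage.

We come back to C6-N9 and N3-C7 once more, on the far side of the top.

100% into the stretch of the path in which the bonds change, the electronic energy at B3LYP-D3(BJ)/def2-SVP in the gas phase stands at 21.4 kcal/mol below the minimum at the reactant end of the path; C6-N9 is 2.55 Å long (bond order 0.05), N3-C7 is 2.50 Å long (0.05).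

From the point at 100% of that stretch the energy has 13.2 kcal/mol yet to fall to the minimum at the product end of the path.

The calculation gives the step a reaction energy of -34.6 kcal/mol at B3LYP-D3(BJ)/def2-SVP in the gas phase, in electronic energy, between the minima at the two ends of the path.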